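Here is the structure on our board: `c1c[cH:9][c:4]2[c:7](-[n:10]3[c:8]([S:3]C(C)(C)C(=O)OCC)nc4ccc[n:1][c:5]43)[cH:6]ccc2c1`. We begin at the ethyl ester, step through its carbonyl carbon to a carbon carrying two methyl groups, and cross S3 to reach C8 of a five-membered ring. That ring holds two nitrogens and shares an edge with a six-membered ring containing N1. From C8 we step to N10, and our walk ends at N10-C7, the link out to a naphthalene. No bond forms or breaks: this is a rotation around the bond that joins two aromatic rings, through the flat form. Of the four atoms beside the axis, C4 belongs to a fused ring, C6 bears a hydrogen, C8 bears a sulfur substituent and C5 belongs to a fused ring. Behind energies and coordinates stands a neural network potential, OrbMol v2. At the saddle point C8 faces C6 and C5 faces C4. Only this passage was computed, not the one that brings C8 past C4.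

The forecaster studied the same drawing and judged that the two rings sat nearly perpendicular at the start, with the sulfur on C8, its tertiary carbon and its ester holding them apart. The forecaster took the passage drawn above as the easy one: sulfur went past the small H6, while H9 went past N1, whose lone pair offered mild attraction in place of a hard contact. The opposite flat form, with sulfur against the peri hydrogen, looked far worse and was set aside as irrelevant to the barrier. The splayed outer angles of the five-membered ring seemed to ease both contacts, yet sulfur remained large and H9 pointed almost straight at N1 in a tight bay. Buckling rings, opening bond angles and a swinging thioether chain all promised to cut the cost, and the forecast settled on a moderate barrier instead of a locked axis. At the minimum the forecaster allowed a twist a little short of perpendicular, tilted by the attraction between H9 and N1 and by some conjugation.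

Now the calculation comes back, and we set it beside that reasoning. What twist do the rings hold at each stop? In the first minimum the twist of one ring against the other is about 80°, at the transition state 3°, in the second minimum about 75°. On the twist at the start the forecaster said 78°, which is about 2° too narrow. The potential imitates ωB97M-V/def2-TZVPD. How does the axis itself respond? N10-C7 runs from 1.43 Å in the first minimum to 1.44 Å at the transition state and to 1.43 Å in the second minimum. At the transition state the angle N10-C7-C6 comes to 117°; it is 120° in the first minimum and 119° in the second minimum. At the saddle point the torsion angle C8-N10-C7-C4 comes to 176°. What contacts does each side meet on the way through? Where C8 passes C6, the nearest approach is S3···H6 at 2.20 Å. Where C5 passes C4, the nearest approach is N1···H9 at 2.11 Å. What does the passage cost? The measure is gas-phase electronic energy, from the starting form. The path carries a barrier of 26.8 kcal/mol. The path began from a single starting conformer. The end minus the start is 0.6 kcal/mol, too little to call one the lower. On the barrier the forecaster said 17.0 kcal/mol, which is 9.8 kcal/mol too low.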